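`C1CC1[N+:9](=[CH2:8])[O-:2].FC(F)[C:3]#[CH:7]>>FC(F)[C:3]1=[CH:7][O:2][N:9](C2CC2)[CH2:8]1`

`COC(=O)C[N+:9](=[CH2:8])[O-:2].FC(F)[C:3]#[CH:7]>>COC(=O)C[N:9]1[CH2:8][C:3](C(F)F)=[CH:7][O:2]1`

Read from left to right, both reactions drawn here are of one class: each is a 1,3-dipolar cycloaddition of a nitrone to an alkyne.

The cyclopropyl member and the (methoxycarbonyl)methyl member share one terminal alkyne: C7 carries a hydrogen, and C3 carries a difluoromethyl group. They also share the core of the nitrone, in which O2 bears a formal negative charge, N9 a formal positive charge, and C8 is a methylene carbon joined to N9 by a double bond. In both reactions two bonds form, C8-C3 and O2-C7. C8-N9 drops to a single bond, and C3-C7, drawn triple in the alkyne, is drawn double in the product. The one group that is changed stands on N9: a cyclopropyl ring in the cyclopropyl member, attached through a ring carbon, and a (methoxycarbonyl)methyl group in the (methoxycarbonyl)methyl member, attached through its methylene carbon, with the ester group beyond that carbon. N9 forms neither new bond, and it is bonded directly to C8 and to O2, each of which forms one. Each product is a neutral five-membered ring with its atoms in the order O2, N9, C8, C3, C7.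

The geometries come from B3LYP-D3(BJ)/def2-SVP for both levels; a gap is called only where it is larger than 1.0 kcal/mol; the numbers compared are electronic energies in the gas phase; the zero of both barriers is the separated molecules. The cyclopropyl member comes to a barrier of 5.1 kcal/mol at B3LYP-D3(BJ)/def2-SVP, the (methoxycarbonyl)methyl member to one of 2.4 kcal/mol; the gap is 2.7 kcal/mol, and the lower barrier is the (methoxycarbonyl)methyl member's. At ωB97M-V/def2-TZVP one finds a barrier of 9.7 kcal/mol for the cyclopropyl member and of 7.5 kcal/mol for the (methoxycarbonyl)methyl member: the two lie 2.2 kcal/mol apart, and the (methoxycarbonyl)methyl member has the lower barrier. The change from B3LYP-D3(BJ)/def2-SVP to ωB97M-V/def2-TZVP moves the cyclopropyl member's barrier by +4.6 kcal/mol and the (methoxycarbonyl)methyl member's by +5.1 kcal/mol; the gap, the (methoxycarbonyl)methyl member's barrier less the cyclopropyl member's, goes from -2.7 kcal/mol to -2.2 kcal/mol: a move of 0.5 kcal/mol. Across 326 counted pairs of 329 reactions in this class, the sizes of the moves have these medians: 4.8 kcal/mol for a barrier, 0.5 kcal/mol for a gap; for eight of ten gaps the move is 0.9 kcal/mol or less; 221 of the pairs have a gap that is called at B3LYP-D3(BJ)/def2-SVP: at ωB97M-V/def2-TZVP the order is kept in 181 of these, turned round in 1 and too close to call in 39; this pair is one of those counted. Turning to a further pair of the class, the gap at B3LYP-D3(BJ)/def2-SVP stands for the gap at ωB97M-V/def2-TZVP, give or take 0.9 kcal/mol in eight cases of ten; a single barrier is another matter: its median move, 4.8 kcal/mol, is at least twice the gap's, 0.5 kcal/mol; the 0.9 kcal/mol comes from the spread of the gaps' moves and says nothing of the error of either level. For this pair the gap's move is 0.5 kcal/mol: within the 0.9 kcal/mol that covers eight cases of ten; the pair's order holds: the (methoxycarbonyl)methyl member has the lower barrier at B3LYP-D3(BJ)/def2-SVP and at ωB97M-V/def2-TZVP.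

How often such an estimate holds was counted on some computed cases of the class; for further cases it may hold less often.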